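Two bonds have to be made in the reaction `COC(=O)[c:6]1c(=O)o[cH:9][cH:5][cH:8]1.C/[CH:2]=[CH:4]/CO>>COC(=O)[C@@:6]12C(=O)O[C@@H:9]([CH:5]=[CH:8]1)[C@H:4](CO)[C@H:2]2C`: C6-C2 and C9-C4, and no bond breaks. As drawn, from left to right, this step is a Diels-Alder reaction of a 2-pyrone with an alkene. The six-membered ring on the left holds one oxygen atom, a ring carbonyl carbon beside that oxygen, and four further carbons. C6 carries the ester group and is bonded to the ring carbonyl carbon. C9 is bonded to the ring oxygen, and C8 and C5 stand between C6 and C9. In the alkene, C2 carries the methyl group and C4 carries the hydroxymethyl group. As drawn, C2-C4 drops to a single bond, C6-C8 and C5-C9 each drop to a single bond, and C8-C5 rises to a double bond. C6 and C9 become the two bridgehead atoms of the bicyclic structure on the right. Three bridges join them: C8 and C5; C2 and C4; the ring carbonyl carbon and the ring oxygen. C6 gains a fourth carbon neighbour, while C9 keeps its hydrogen and its ring oxygen. The ester group and the hydroxyl group stay intact, and C2, C4, C6 and C9 are all drawn as stereocentres in the structure on the right.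

What follows is electronic energy at B3LYP-D3(BJ)/def2-SVP in the gas phase wherever nothing else is named, with each barrier counted from the complex of the two partners. The bond orders are of Wiberg's kind, in the IAO basis. Along the path, the distances to watch are C6-C2 and C9-C4. At 25% of the stretch of the path in which the bonds change the electronic energy at B3LYP-D3(BJ)/def2-SVP in the gas phase is 21.2 kcal/mol above the complex of the two partners, with C6-C2 at 2.56 Å (bond order 0.12), C9-C4 at 2.30 Å (0.20).

Where does the transition state lie? The transition state comes at 45% of the stretch of the path in which the bonds change. How high does the path stand there? In the calculation the climb comes out as a barrier of 25.7 kcal/mol in electronic energy above the complex of the two partners at B3LYP-D3(BJ)/def2-SVP in the gas phase, next to a barrier of 27.0 kcal/mol in electronic energy above the complex of the two partners at ωB97M-V/def2-TZVP//B3LYP-D3(BJ)/def2-SVP in the gas phase. How far have the two forming bonds come at that saddle point? The two forming bonds have made 40% of their change in bond order at the transition state, on average: by that measure (under 40% early, over 60% late) it is central; where it lies on the way, in per cent of the stretch, is another measure. The path runs in one stage.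

C6 and C9 are the atoms to look at once more, each with its new neighbour, C2 and C4. At 51% of the stretch of the path in which the bonds change the electronic energy at B3LYP-D3(BJ)/def2-SVP in the gas phase is 24.8 kcal/mol above the complex of the two partners, with C6-C2 at 2.34 Å (bond order 0.36), C9-C4 at 1.95 Å (0.59). The point at 51% of that stretch is not the path's end: its energy stands 38.6 kcal/mol above the minimum at the product end of the path. For the whole step the calculation finds a reaction energy of -13.8 kcal/mol in electronic energy between the minima at the two ends of the path at B3LYP-D3(BJ)/def2-SVP in the gas phase. With the geometries unchanged, a better level, ωB97M-V/def2-TZVP, gives this step a reaction energy of -22.4 kcal/mol.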